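In the reaction `C([CH:2]=[CH2:3])OC[C@@H]1[C@H](CCN(C1)C)c1ccc(Cl)cc1.C1CCC(CC1)[C:8]#[N+:9][O-:5]>>C1CCC([C:8]2[CH2:3][C@H:2](COC[C@@H]3[C@H](CCN(C3)C)c3ccc(Cl)cc3)[O:5][N:9]=2)CC1`, C3 is the terminal methylene carbon of an allyl ether, and C2 is the internal alkene carbon, which carries the chain to the ether oxygen. That oxygen is joined through a methylene group to a piperidine ring, which also bears a chlorophenyl group and a methyl group on nitrogen. C8 is the nitrile oxide carbon and bears the cyclohexyl group, and O5 sits on N9. As drawn, the step is a cycloaddition of a nitrile oxide to a terminal alkene. C3-C8 and C2-O5 form as new bonds, and C3-C2 becomes a single bond. C8-N9 is a triple bond in the reactant and a double bond in the product. The product carries a new five-membered ring with nitrogen and oxygen side by side.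

The forecaster saw the drawings, the changing bonds, the method and what was asked, but no number. The forecaster judged the alkene to be unactivated and expected the ether oxygen to have little effect on the barrier. It reasoned that the cyclohexyl group would add a slight cost and some donation. The forecaster expected attractive contact between these two fairly large partners to bring the barrier in the gas phase below the value expected for small nitrile oxides and simple alkenes. It reasoned that a high-energy dipole and a strongly exothermic step should give an early transition state with both new bonds long. The forecaster expected C3-C8 to be the shorter of the two, because the dipole carbon and the alkene terminus should overlap well. The forecaster expected C2-O5 to be the longer one, because the oxygen end should interact more weakly with a substituted internal carbon. OrbMol v2 (a neural network potential) yielded both geometries and energies. The potential aims to copy ωB97M-V/def2-TZVPD. Geometries and energies both carry a correction from a small network taught on related steps at the potential's target DFT level.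

The optimised transition state has C3-C8 at 2.16 Å and C2-O5 at 2.29 Å in the transition state. Set beside these stand C3-C8 at 1.51 Å at the path's product end and C2-O5 at 1.44 Å at the path's end. The blind forecast of 2.23 Å for C3-C8 at the transition state ended up 0.07 Å too long. The guess of 2.38 Å for C2-O5 turned out 0.09 Å too long.

Charges and Wiberg bond orders are those of GFN2-xTB. The forming bonds carry a C3-C8 bond order of 0.27 at the saddle and a C2-O5 bond order of 0.19. Within the two partners come a C3-C2 bond order of 1.69, a C8-N9 bond order of 2.11 and an N9-O5 bond order of 1.36. What of the charge on the partners? The substrate has given up electron density at the saddle point, and the cyclohexyl nitrile oxide has taken up electron density at the saddle point.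

How high does the barrier lie? Values are gas-phase electronic energy, counted from the separate molecules. The calculation gives a barrier that comes to 10.8 kcal/mol. The blind guess of 10.0 kcal/mol for the barrier came out 0.8 kcal/mol too low. For the step as drawn, the computed balance is a reaction energy that comes to -51.7 kcal/mol, between the separate, relaxed molecules of the two sides. A single initial conformer lies behind the barrier.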